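`C/[N:9]=[C:1](\C)[O:4][c:2]1ccccc1>>C[N:9]([C:1](C)=[O:4])[c:2]1ccccc1`

`CC(=O)c1cc[c:2]([O:4]/[C:1](C)=[N:9]/C)cc1>>CC(=O)c1cc[c:2]([N:9](C)[C:1](C)=[O:4])cc1`

Read from left to right, both reactions drawn here are of one class: each is a Chapman rearrangement.

In both reactions the same four atoms react, and the same chain links them: the ring carbon C2 is bonded to O4, O4 to C1, and C1 by a double bond to N9. C1 carries a methyl group, and N9 carries another. Each reactant is an aryl imidate: the hydrogen member has a plain phenyl ring on O4, and the acetyl member has a ring with one further substituent. The aryl ring is bonded to oxygen in each reactant and to nitrogen in each product. The C2-N9 bond forms and the C2-O4 bond breaks; O4-C1 rises to a double bond and C1-N9 drops to a single bond. The one group that is changed stands on the ring: the hydrogen member has a hydrogen atom on the ring carbon para to C2, and the acetyl member has an acetyl group there. That ring carbon is three bonds from C2, so the group sits on no atom that gains or loses a bond and next to none. Each product is a tertiary amide, with C1 as its carbonyl carbon, double-bonded to O4, and with N9 bearing the methyl group, C1 and the ring through C2. The acetyl member's product still has its acetyl group on the ring, para to N9.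

No structure is optimised anew for either level: the geometries are those of B3LYP-D3(BJ)/def2-SVP; all barriers here are electronic energies in the gas phase; two barriers that lie 1.0 kcal/mol or less apart count as too close to call; both members' barriers are counted from the reactant at its lowest located minimum. The hydrogen member comes to a barrier of 40.8 kcal/mol at B3LYP-D3(BJ)/def2-SVP, the acetyl member to one of 37.1 kcal/mol; the gap is 3.7 kcal/mol, and the lower barrier is the acetyl member's. At B3LYP-D3(BJ)/def2-TZVP one finds a barrier of 40.4 kcal/mol for the hydrogen member and of 36.9 kcal/mol for the acetyl member; the acetyl member's is the lower by 3.5 kcal/mol. The hydrogen member's barrier moves by -0.4 kcal/mol from B3LYP-D3(BJ)/def2-SVP to B3LYP-D3(BJ)/def2-TZVP, the acetyl member's by -0.2 kcal/mol; the acetyl member's barrier less the hydrogen member's makes a gap of -3.7 kcal/mol before the change and of -3.5 kcal/mol after, a move of 0.2 kcal/mol. Across 178 counted pairs of 132 reactions in this class, a barrier's move has a median size of 0.6 kcal/mol, a gap's move one of 0.3 kcal/mol, and eight of ten gaps move by no more than 0.7 kcal/mol; 99 of the pairs have a gap that is called at B3LYP-D3(BJ)/def2-SVP: at B3LYP-D3(BJ)/def2-TZVP the order is kept in 83 of these, turned round in none and too close to call in 16; this pair is one of those counted. Turning to a further pair of the class, take the gap at B3LYP-D3(BJ)/def2-SVP as the estimate of the gap at B3LYP-D3(BJ)/def2-TZVP, usually to within 0.7 kcal/mol; a single barrier is another matter: its median move, 0.6 kcal/mol, is at least twice the gap's, 0.3 kcal/mol; these numbers are on the change of level alone, not on how true either level is. This pair's own move of the gap, 0.2 kcal/mol, lies within the 0.7 kcal/mol that covers eight cases of ten; the pair's order holds: the acetyl member has the lower barrier at B3LYP-D3(BJ)/def2-SVP and at B3LYP-D3(BJ)/def2-TZVP.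

How often such an estimate holds was counted on some computed cases of the class; for further cases it may hold less often.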